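In `C=C[C:4](=[O:5])[CH:8]=[CH2:9]`, the carbonyl carbon C4 carries a second vinyl group beside the one that reacts through C8 and C9, and in `[CH:7]1=[CH:3]OCC1`, the alkene carbon C3 carries the ring oxygen while C7 carries a ring methylene. The step as drawn is `C=C[C:4]([CH:8]=[CH2:9])=[O:5].C1C[CH:7]=[CH:3]O1>>C=C[C:4]1=[CH:8][CH2:9][C@H:3]2OCC[C@H:7]2[O:5]1`.

As drawn, from left to right, this step is a hetero-Diels-Alder reaction of a heterodiene with an alkene.

On the left stand two molecules. The ketone, with a vinyl group on each side of its carbonyl, supplies the four-atom chain O5, C4, C8 and C9. The five-membered ring, with its one oxygen, supplies the alkene C3-C7. On the right stands one molecule, `C=C[C:4]1=[CH:8][CH2:9][C@H:3]2OCC[C@H:7]2[O:5]1`, in which a new six-membered ring holding O5 shares C3 and C7 with the five-membered ring.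

C9-C3 forms, and O5-C7 forms. What goes on the way across are three double bonds: C4-O5 drops to a single bond, C9-C8 drops to a single bond, and C3-C7 drops to a single bond. C8-C4 rises to a double bond, which places the one double bond of the new ring next to the vinyl group on C4. C9, a terminal methylene on the left, is a ring methylene on the right. C3 and C7 are drawn as stereocentres in the product, and each bears one hydrogen and one oxygen.

Both reaction energies are differences between the separate, relaxed molecules of the two sides, product side less reactant side; the geometries, the harmonic frequencies and the energies all come from one level, B3LYP-D3(BJ)/def2-SVP in the gas phase; in this class two molecules become one. This step has an electronic reaction energy of -33.0 kcal/mol; with zero-point energy it stands at -28.1 kcal/mol: a correction of +4.9 kcal/mol. Every vibration keeps some energy even at absolute zero, its zero-point energy; where two molecules join, part of their translation and rotation turns into new vibrations, which add to the product side's zero-point energy. Class aside, over 22,029 computed steps in which two molecules become one, none larger than 28 non-hydrogen atoms, +4.5 kcal/mol is the median correction, and from +3.4 kcal/mol to +5.6 kcal/mol lie four in five; for a step whose class is not counted, that gives: electronic reaction energy plus 4.5 kcal/mol, margin 1.1 kcal/mol. That count is mostly of cycloadditions, though, and a whole class of any kind can lie outside its margin. The 174 steps counted for this class have their median correction at +5.3 kcal/mol, and four in five of the corrections lie between +4.9 kcal/mol and +6.0 kcal/mol; this step's own correction lies at the lower end of that range. On a further step of the class the estimate of the reaction energy with zero-point energy is its electronic reaction energy plus 5.3 kcal/mol, give or take 0.7 kcal/mol, that range's farthest reach from its median; the margins told here describe the correction's spread, not the reaction energy's accuracy. Here the rule by the count of molecules yields -28.5 kcal/mol and the calculation -28.1 kcal/mol: a gap of 0.4 kcal/mol, inside that rule's margin of 1.1 kcal/mol. The class's rule yields -33.0 kcal/mol plus 5.3 kcal/mol, that is -27.7 kcal/mol, and leaves 0.4 kcal/mol to the computed -28.1 kcal/mol: inside the class's margin of 0.7 kcal/mol; of the two rules neither lands nearer.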